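I start with the drawing: `CC(=O)O[C:4]1=[CH:1][S:6][C:7](C)(C)[CH:8]=[CH:2]1` against `CC[C:4]1=[CH:1][S:6][C:7](C)(C)[CH:8]=[CH:2]1`. Both are six-membered rings holding one sulfur. I walk round the ring: S6, C1, C4, C2, C8, C7, and back to S6. Two methyl groups sit on C7. S6 carries no group at all. C1 and C8 each carry one hydrogen.

The acetoxy member runs as `CC(=O)O[C:4]1=[CH:1][S:6][C:7](C)(C)[CH:8]=[CH:2]1>>CC(=O)O/[C:4]([CH:1]=[S:6])=[CH:2]/[CH:8]=[C:7](C)C`. The ethyl member goes from the ring above to `CC/[C:4]([CH:1]=[S:6])=[CH:2]/[CH:8]=[C:7](C)C`. I read off the bonds. S6-C7 breaks, and the ring opens to a chain. S6-C1 rises to a double bond. C7-C8 rises to a double bond. C2-C4 rises to a double bond. C8-C2 drops to a single bond. C4-C1 drops to a single bond.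

The one change is the group on C4: acetoxy in one member, ethyl in the other. Where does it sit? C4 is bonded to neither end of S6-C7. It lies two bonds from S6 and three from C7. It is bonded to C1, the carbon that ends up in the carbon-sulfur double bond.

What could a group out there do? The forecaster thought of the ethyl group as a plain baseline. It reasoned that the oxygen of the acetoxy group would feed electron density into C1 and ease the reorganization there. A pull the other way was also expected: the acetoxy group would lose some conjugation with the ring diene at the transition state. The forecaster concluded that the feed into C1 would outweigh this, and that the acetoxy barrier would lie below the ethyl one by a definite gap.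

The level here is ωB97M-V/def2-TZVP//B3LYP-D3(BJ)/def2-SVP in the gas phase and the kind of energy electronic energy, save where another is named; a barrier is measured from the reactant at its lowest located minimum. The blind forecast that the acetoxy member would have the lower barrier holds: the barrier in electronic energy above the reactant at its lowest located minimum at ωB97M-V/def2-TZVP//B3LYP-D3(BJ)/def2-SVP in the gas phase for the acetoxy member, 30.7 kcal/mol, is lower than that for the ethyl member, 32.9 kcal/mol. The barrier in electronic energy above the reactant at its lowest located minimum at ωB97M-V/def2-TZVP//B3LYP-D3(BJ)/def2-SVP in the gas phase of the acetoxy member lies 2.2 kcal/mol below that of the ethyl member. As for the size of the gap, the blind forecast of 1.5 kcal/mol for the gap by which the acetoxy member would lie below the other, both barriers taken in electronic energy above the reactant at its lowest located minimum at ωB97M-V/def2-TZVP//B3LYP-D3(BJ)/def2-SVP in the gas phase, came out 0.7 kcal/mol too small, which counts as a hit.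

Now I look inside each transition state. Charges are IAO charges and bond orders are Wiberg bond orders in the IAO basis, at B3LYP-D3(BJ)/def2-SVP. I begin with S6-C7, the one bond that breaks, and with the two atoms at its ends. The two members are about the same in the S6-C7 distance, the charge on S6 and the charge on C7, all at the transition state.

Where does each saddle point stand on the path? The transition state is late in both members.

And where does the step end? I commit to the open chain as the end point of both members. The reaction energy in electronic energy between the reactant and the product, each at its lowest located minimum at ωB97M-V/def2-TZVP//B3LYP-D3(BJ)/def2-SVP in the gas phase for the ethyl member, 17.5 kcal/mol, and that for the acetoxy member, 17.0 kcal/mol, are about the same.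

To finish, I return to the two barriers: the barrier in electronic energy above the reactant at its lowest located minimum at B3LYP-D3(BJ)/def2-SVP in the gas phase for the acetoxy member, 22.3 kcal/mol, is lower than that for the ethyl member, 24.5 kcal/mol.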